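The bonds at stake carry the labels of the reaction as drawn, `c1(/C=N\Nc2nc[n:5]c3sc(C(C)(C)C)cc23)ncc(C)cc1.[CH3:7][Br:2]>>CC(c1sc2[n+:5](cnc(c2c1)N/N=C\c1ncc(cc1)C)[CH3:7])(C)C.[Br-:2]`: N5-C7 forms and C7-Br2 breaks. As drawn, the step is an SN2 attack on an alkyl halide by a pyridine-type ring nitrogen. In the substrate N5 is a ring nitrogen bonded to two ring carbons and bearing no substituent, and C7 is the methyl carbon of the bromomethane. In the product N5 carries C7 and a formal positive charge, and Br2 stands apart as bromide, so the two products are a cation and an anion. No other bond changes between the two sides.

How high is the barrier of this step? Does one number describe it? To which kind of energy does that number belong, and from what is it counted?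

This discussion adopts the setting: gas-phase electronic energy, with barriers counted from the separated molecules, if nothing else is said. Behind the energies and structures stands a neural network potential, OrbMol v2. In that setting the calculation assigns the step a barrier of 26.7 kcal/mol, in electronic energy, above the isolated molecules. The path began from a single initial conformer.

Now the kind of energy. In the treatment of low modes after Grimme, the entropy of each vibration lies between that of a harmonic oscillator and that of a free rotor, closer to the rotor the softer the vibration, while zero-point energy and enthalpy stay harmonic. For the same saddle point, the free-energy figure is a barrier of 38.6 kcal/mol, in free energy (1 atm, 298 K, Grimme's treatment of low modes), above the isolated molecules. Free energy instead of electronic energy lifts the barrier from the isolated molecules by 11.9 kcal/mol.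

Then the zero of the count. The two partners also form a pair in contact, and that pair offers a second zero. Here the step shows a barrier of 29.9 kcal/mol, in electronic energy, above the complex of the two partners. Counting from the complex of the two partners instead of the isolated molecules puts 3.2 kcal/mol on the electronic barrier. The free-energy counterpart is a barrier of 32.0 kcal/mol, in free energy, above the complex of both partners. The potential aims to copy ωB97M-V/def2-TZVPD.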